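Here is the reaction as drawn: `CC[C:6]([C:7](C)=[CH2:4])=[CH2:5].FC(F)C[CH:9]=[O:3]>>CC[C:6]1=[C:7](C)[CH2:4][O:3][C@H:9](CC(F)F)[CH2:5]1`. In the diene, C4 and C5 are the two methylene ends. C5 is bonded to C6, which carries an ethyl group, and C4 is bonded to C7, which carries a methyl group. In the aldehyde, C9 bears one hydrogen, the oxygen O3 and a side chain of one methylene and a difluoromethyl group.

As drawn, from left to right, this step is a hetero-Diels-Alder reaction of a diene with a heterodienophile.

C5-C9 and C4-O3 are the new bonds, and the drawn product has a six-membered ring of C4, O3, C9, C5, C6 and C7. C6-C7 rises to a double bond, while C5-C6, C7-C4 and C9-O3 each drop to a single bond. The saddle point on this path is exo, and its reacting atoms form a ring of six atoms.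

The forecaster reasoned that the strong carbonyl pi bond and the weakly activated aldehyde would make this climb harder than an all-carbon case with an activated alkene. It thought the unconjugated difluoromethyl group would help only a little. For the overall energy, the forecaster reasoned that two pi bonds would become two sigma bonds. It expected less energy to be released than in the all-carbon case because it judged the exchange at the carbonyl less favourable.

So what does the climb cost? One convention first: what follows is electronic energy at ωB97M-V/def2-TZVP on geometries from B3LYP-D3(BJ)/def2-SVP in the gas phase, with each barrier counted from the separated molecules, wherever nothing else is named. The calculation arrives at a 24.1 kcal/mol barrier above the separated molecules, in electronic energy at ωB97M-V/def2-TZVP//B3LYP-D3(BJ)/def2-SVP in the gas phase.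

On the height of the climb, the blind forecast of 27.0 kcal/mol for the barrier in electronic energy above the separated molecules at ωB97M-V/def2-TZVP//B3LYP-D3(BJ)/def2-SVP in the gas phase proved 2.9 kcal/mol too high.

The count can also start where the two molecules already sit together. From there the calculation finds a 28.3 kcal/mol barrier above the complex of the two partners, in electronic energy at ωB97M-V/def2-TZVP//B3LYP-D3(BJ)/def2-SVP in the gas phase. Now take the geometry's own method for the distance between the two zeros: counted from the complex of the two partners the barrier in electronic energy at B3LYP-D3(BJ)/def2-SVP in the gas phase is 6.3 kcal/mol higher than counted from the separated molecules. One caution: in a basis of this size each partner borrows the other's basis functions once the two are close, which lowers the complex and the transition state by a few kcal/mol against the separated molecules (basis-set superposition).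

Next, leave the structures alone and change only the method. Keeping the structures of the saddle point and of the minima on both sides as B3LYP-D3(BJ)/def2-SVP gave them, the barrier in electronic energy above the separated molecules in the gas phase is 16.4 kcal/mol at B3LYP-D3(BJ)/def2-SVP, 19.7 kcal/mol at M06-2X/6-31G(d), 20.1 kcal/mol at ωB97X-D/def2-SVP, 24.9 kcal/mol at ωB97X-D/def2-TZVP and 24.1 kcal/mol at ωB97M-V/def2-TZVP.

Set against the geometry's own method, each change can be read as a shift. Going from B3LYP-D3(BJ)/def2-SVP to M06-2X/6-31G(d)//B3LYP-D3(BJ)/def2-SVP, in electronic energy in the gas phase, raises the barrier, counted from the separated molecules, by 3.3 kcal/mol. In the same way, going from B3LYP-D3(BJ)/def2-SVP to ωB97X-D/def2-SVP//B3LYP-D3(BJ)/def2-SVP, in electronic energy in the gas phase, raises the barrier, counted from the separated molecules, by 3.7 kcal/mol. Likewise, going from B3LYP-D3(BJ)/def2-SVP to ωB97X-D/def2-TZVP//B3LYP-D3(BJ)/def2-SVP, in electronic energy in the gas phase, raises the barrier, counted from the separated molecules, by 8.5 kcal/mol.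

Where does the step lead? The path ends at a -25.4 kcal/mol reaction energy between the minima at the two ends of the path, in electronic energy at ωB97M-V/def2-TZVP//B3LYP-D3(BJ)/def2-SVP in the gas phase. The calculation also reports a -24.8 kcal/mol reaction energy between the minima at the two ends of the path, in electronic energy at B3LYP-D3(BJ)/def2-SVP in the gas phase. Then comes a -31.5 kcal/mol reaction energy between the separate, relaxed molecules of the two sides, in electronic energy at ωB97M-V/def2-TZVP//B3LYP-D3(BJ)/def2-SVP in the gas phase.

As for the overall balance, the blind forecast of -22.0 kcal/mol for the reaction energy in electronic energy between the separate, relaxed molecules of the two sides at ωB97M-V/def2-TZVP//B3LYP-D3(BJ)/def2-SVP in the gas phase proved 9.5 kcal/mol too high.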